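`CO[C:2]1=[CH:3][CH:7]=[CH:6][C@@H:4]1[SiH3:9]>>CO[C:2]1([SiH3:9])[CH:3]=[CH:7][CH:6]=[CH:4]1`

`FC(F)(F)c1cccc([C:2]2=[CH:3][CH:7]=[CH:6][C@@H:4]2[SiH3:9])c1>>FC(F)(F)c1cccc([C:2]2([SiH3:9])[CH:3]=[CH:7][CH:6]=[CH:4]2)c1`

The two reactions shown share their class: either one, taken from left to right as drawn, is a [1,5]-sigmatropic shift of a silyl group around a cyclopentadiene ring.

Both reactions rest on one five-membered carbon ring, with the atoms C2, C3, C7, C6 and C4 in ring order, and on one silyl group with the silicon atom Si9. The left-hand side of each is a cyclopentadiene whose silyl group stands on C4, a ring carbon that also bears a hydrogen atom and carries no ring double bond. The right-hand side is a cyclopentadiene in which the silyl group stands on C2, and C2 is the ring carbon with four single bonds. Between the two sides, Si9-C2 forms and Si9-C4 breaks. In the ring, C3-C7 and C4-C6 rise to double bonds, while C2-C3 and C7-C6 drop to single bonds. The one group changed is the substituent on C2: an oxygen-bound methoxy group in the methoxy member, and in the 3-(trifluoromethyl)phenyl member a benzene ring bound to C2 through one of its carbons, with a trifluoromethyl group meta to that carbon. On the left-hand side this group sits on C2, the atom of the new bond to Si9 and a ring neighbour of C4, the atom of the lost bond. On the right-hand side it shares C2 with the silyl group. The trifluoromethyl group lies further off on both sides, on the benzene ring outside the five-membered ring.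

One definition serves both members: right-hand side less left-hand side, taken between the reactant and the product, each at its lowest located minimum; two reaction energies within 1.0 kcal/mol of each other are too close to call; otherwise the more negative one is named as the lower; the four numbers rest on the structures optimised at B3LYP-D3(BJ)/def2-SVP; only the level changes; the reaction energies stay electronic and in the gas phase.

Taken at B3LYP-D3(BJ)/def2-SVP, the reaction energy is 14.8 kcal/mol in the methoxy member's case and 7.7 kcal/mol in the 3-(trifluoromethyl)phenyl member's, so that the 3-(trifluoromethyl)phenyl member lies 7.1 kcal/mol lower.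

For the reaction energy at ωB97M-V/def2-TZVP the calculation returns 14.1 kcal/mol for the methoxy member and 5.5 kcal/mol for the 3-(trifluoromethyl)phenyl member: a difference of 8.6 kcal/mol, and the 3-(trifluoromethyl)phenyl member lies lower.

Subtracting the methoxy member's reaction energy from the 3-(trifluoromethyl)phenyl member's gives the energy of a formal exchange: the 3-(trifluoromethyl)phenyl member's reaction forwards, the methoxy member's backwards.

The shifts from B3LYP-D3(BJ)/def2-SVP to ωB97M-V/def2-TZVP are -0.7 kcal/mol (the methoxy member) and -2.2 kcal/mol (the 3-(trifluoromethyl)phenyl member); the difference reads -7.1 kcal/mol at B3LYP-D3(BJ)/def2-SVP and -8.6 kcal/mol at ωB97M-V/def2-TZVP and so changes by 1.5 kcal/mol.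

Within the class (132 counted pairs from 107 reactions), signs aside, the median is 0.9 kcal/mol for a reaction energy's shift and 0.9 kcal/mol for a difference's change, and 1.6 kcal/mol bounds the change in eight pairs out of ten; for the 112 pairs that can be ranked at B3LYP-D3(BJ)/def2-SVP, the ranking at ωB97M-V/def2-TZVP is the same in 106, reversed in none and too close to call in 6; this pair was itself counted.

On a further pair from this class, estimate the difference at ωB97M-V/def2-TZVP by the one at B3LYP-D3(BJ)/def2-SVP; eight times out of ten the two lie within 1.6 kcal/mol; in 106 of the 112 ranked pairs the lower member stays the same; in this class one reaction energy alone shifts no more than a difference changes: 0.9 kcal/mol against 0.9 kcal/mol in the median; what is measured is the change of level, not the error of either level.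

This pair: a change of 1.5 kcal/mol in the difference, within the 1.6 kcal/mol that covers eight pairs in ten; the ranking is the same both times: the 3-(trifluoromethyl)phenyl member lies lower at B3LYP-D3(BJ)/def2-SVP and at ωB97M-V/def2-TZVP.

How often such an estimate holds was counted on some computed cases of the class; for further cases it may hold less often.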